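`CC(C)/[CH:8]=[S+:2]/[O-:6].C[C:7](C1CC1)=[CH2:9]>>CC(C)[C@@H:8]1[S:2][O:6][CH2:9][C@@:7]1(C)C1CC1`

`CC(C)/[CH:8]=[S+:2]/[O-:6].CCO[C:7](C)=[CH2:9]>>CCO[C@@:7]1(C)[C@H:8](C(C)C)[S:2][O:6][CH2:9]1`

Read from left to right, both reactions drawn here are of one class: each is a 1,3-dipolar cycloaddition of a sulfine (a thiocarbonyl oxide) to an alkene.

One thing differs between the two drawings: the group on C7, a cyclopropyl ring in the cyclopropyl member and an ethoxy group in the ethoxy member. The sulfine is the same in both: C8 carries an isopropyl group and a hydrogen and is double-bonded to S2, and S2 carries O6. S2 has the formal plus charge, O6 the formal minus. In each alkene, C7 is double-bonded to the methylene carbon C9, and C7 also holds a methyl group beside the varied group.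

For both members, two bonds form: C8-C7 and O6-C9. No bond is drawn as breaking. C8-S2 drops to a single bond, and C7-C9 drops to a single bond.

Worth remembering where the varied group sits: directly on C7, an atom that gains a bond. The cyclopropyl member attaches it through a ring carbon, the ethoxy member through its oxygen.

Each product is a neutral five-membered ring running C8, S2, O6, C9, C7. In it, C7 bears the methyl and the varied group, and C8 bears the hydrogen and the isopropyl group.

Both levels use one set of geometries, optimised at B3LYP-D3(BJ)/def2-SVP; the barriers are given in electronic energy, in the gas phase; both members' barriers are counted from the separated molecules; no lower barrier is named where the two lie within 1.0 kcal/mol.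

The barriers at M06-2X/def2-TZVP are 23.3 kcal/mol for the cyclopropyl member and 29.0 kcal/mol for the ethoxy member; the gap is 5.7 kcal/mol, and the lower barrier is the cyclopropyl member's.

At ωB97M-V/def2-TZVP the calculation gives 23.5 kcal/mol for the cyclopropyl member and 29.5 kcal/mol for the ethoxy member: the cyclopropyl member has the lower barrier, by 6.0 kcal/mol.

The barriers move by +0.2 kcal/mol for the cyclopropyl member and by +0.5 kcal/mol for the ethoxy member between M06-2X/def2-TZVP and ωB97M-V/def2-TZVP: the gap (the ethoxy member's barrier less the cyclopropyl member's) goes from +5.7 kcal/mol to +6.0 kcal/mol and so moves by 0.3 kcal/mol.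

Across 481 counted pairs of 378 reactions in this class, the sizes of the moves have these medians: 0.3 kcal/mol for a barrier, 0.2 kcal/mol for a gap; for eight of ten gaps the move is 0.4 kcal/mol or less; where the gap is called at M06-2X/def2-TZVP, in 337 pairs, the order holds at ωB97M-V/def2-TZVP in 320, turns in none and is too close to call in 17; this pair is one of those counted.

When a further pair of the class is taken up, the estimate of the gap at ωB97M-V/def2-TZVP is the gap at M06-2X/def2-TZVP, to within 0.4 kcal/mol in eight cases of ten; a single barrier moves further, though by less than twice as much: 0.3 kcal/mol in the median against 0.2 kcal/mol; how true either level is lies outside these numbers.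

The gap of this pair moves by 0.3 kcal/mol, which lies within the 0.4 kcal/mol that covers eight cases of ten; the cyclopropyl member has the lower barrier at M06-2X/def2-TZVP and at ωB97M-V/def2-TZVP alike: the order holds.

How often such an estimate holds was counted on some computed cases of the class; for further cases it may hold less often.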